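How high is the barrier for `c1cccc2c1C[N:4](C2)[C@@H](CC(C)C)C(=O)Nc1nccs1.O=C([CH2:2][Cl:1])NC>>s1c(NC([C@H](CC(C)C)[N+:4]2([CH2:2]C(NC)=O)Cc3c(C2)cccc3)=O)ncc1.[Cl-:1]`, and how long are the two changing bonds at the transition state?

The forecaster thought that two neutral molecules giving an ammonium and a chloride should pay dearly for that charge separation. The drawing shows an SN2 attack on an alkyl halide by a tertiary amine. Let me go through the rest of its reasoning slowly, one point at a time, and you will see what it was weighing.

The forecaster argued that the amide carbonyl next to C2 should make that carbon easier to attack. It reasoned that N4 should be a fairly basic nitrogen, with a lone pair left exposed by its five-membered ring. The forecaster thought that the acidic hydrogen of the thiazolyl amide could reach the departing chloride and ease the growing charge. That help was expected to count for the most.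

Two things were expected to work against all this. The branched carbon on N4 should get in the way of the approach to C2. The forecaster assumed that some of the binding between the two partners would have to be given up at the saddle point. The forecaster judged the balance of these points and named a single figure for the barrier.

For the geometry, the forecaster pictured a late transition state, since separating the charge was thought to be uphill. It expected C2-Cl1 to be strongly stretched, with the reach of that hydrogen to the chloride favouring the stretch. It expected N4-C2 to be fairly advanced and a little long because the branching at N4 and the activated C2 should keep it so.

Now let us turn to the calculation, one item at a time.

Behind both geometries and energies stands OrbMol v2 (a neural network potential). Counting starts at the complex of both partners, in gas-phase electronic energy, unless noted.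

Let us look at the height you asked about. The calculation yields a barrier of 33.3 kcal/mol. The blind guess of 24.0 kcal/mol for the barrier lies 9.3 kcal/mol under the calculated value. The barrier rests on a single initial conformer.

Next, look at the two bonds at the transition state. GFN2-xTB provided charges and Wiberg bond orders. The optimised structure carries an N4-C2 bond order of 0.43 in the transition structure beside a C2-Cl1 bond order of 0.42.

The lengths answer the second half of your question, and we can take the forming bond to begin with. In the computed structures one reads N4-C2 at 1.52 Å at the product end and N4-C2 at 1.97 Å in the transition structure. The guess of 2.02 Å for N4-C2 is 0.05 Å longer than the calculated value.

The breaking bond comes next. The computed structures show C2-Cl1 measuring 1.79 Å at the path's reactant end and C2-Cl1 at 2.39 Å at the saddle. The guess of 2.38 Å for C2-Cl1 is 0.01 Å shorter than the calculated value. The potential approximates ωB97M-V in def2-TZVPD.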